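Student: From the structures alone, how close can one come to the barrier and the transition state of `O=[c:2]1[o:5][n:9][c:1](-[c:4]2ccccc2-c2ccncc2)[o:7]1>>O=[C:2]=[O:5].c1cc[c:4]([N:9]=[C:1]=[O:7])c(-c2ccncc2)c1`?

Tutor: On seeing these structures the forecaster thought that the weak N9-O5 bond would be the natural trigger. Let us read the drawing before going further, since everything else starts there. The step drawn here, read from left to right, is a loss of carbon dioxide from a dioxazolone to an isocyanate (the Lossen type). The ring on the left has five members: C1, O7, C2, O5 and N9. C2 carries a carbonyl oxygen, and C1 carries the aryl carbon C4. That aryl ring has a pyridyl ring on the position next to C4. On the right, C2 stands in carbon dioxide with O5 and its carbonyl oxygen. C4 now sits on N9, and N9 is joined to C1, which keeps O7. Three bonds break, C4-C1, N9-O5 and C2-O7, and one forms, C4-N9. C1-O7 rises to a double bond, and O5-C2 also rises to a double bond.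

Now back to the reasoning from those structures. The forecaster reasoned that stretching N9-O5 would leave the nitrogen electron-deficient, and that this nitrogen would pull the aryl group across. It expected loss of carbon dioxide to give a large push. It thought the barrier would come from the need to break the ring and shift the aryl group in one motion. It pictured C4 still fairly close to C1 at the transition state, bridging toward N9. It expected C2-O7 to be stretched considerably but still present there. The forecaster concluded that the transition state would be central, since the ring opening would be advanced, the migration would lag and the products would lie far below.

Now take the bonds one at a time, with both ends of each distance in view. At the aryl carbon, the path opens with a C4-C1 distance of 1.47 Å at the reactant end of the path and goes on to a C4-C1 distance of 1.53 Å at the transition state. The forecast of 1.70 Å for C4-C1 is 0.17 Å longer than the calculated value. In the ring, the computed path takes a C2-O7 distance of 1.38 Å at the reactant end of the path to a C2-O7 distance of 2.10 Å at the transition state. On this bond, the forecast of 1.85 Å for C2-O7 is 0.25 Å shorter than the calculated value. The nitrogen end of the ring runs from an N9-O5 distance of 1.41 Å at the reactant end of the path to an N9-O5 distance of 1.93 Å at the transition state. The forming bond has a C4-N9 distance of 2.15 Å, and the path closes with a C4-N9 distance of 1.39 Å at the product end of the path.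

Distances are one measure, and electrons give another. For the next figures, the charges are IAO charges and the bond orders are of Wiberg's kind, in the IAO basis, at B3LYP-D3(BJ)/def2-SVP. The two ring oxygens come before the bonds. O7 goes from a charge of -0.29 e on O7 at the reactant end of the path to a charge of -0.45 e on O7 at the transition state, and O5 goes from a charge of -0.21 e on O5 at the reactant end of the path to a charge of -0.31 e on O5 at the transition state. At the saddle point the calculation shows a bond order of 0.85 for C4-C1 and a bond order of 0.18 for C4-N9. Beside them stand a bond order of 1.50 for C1-O7 and a bond order of 1.66 for O5-C2.

How far has each changing bond come on its own scale? C4-N9 has covered 16% of the way to its product bond order, and C4-C1 has covered 19% of the way to its product bond order. N9-O5 has covered 65% of the way to its product bond order, and C2-O7 has covered 78% of the way to its product bond order. The four forming and breaking bonds have made 44% of their change in bond order on average. The blind forecast that the transition state would be central holds: the transition state is central.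

That leaves the energies. What follows is electronic energy at ωB97M-V/def2-TZVP on geometries from B3LYP-D3(BJ)/def2-SVP in the gas phase wherever nothing else is named, with each barrier counted from the reactant at its lowest located minimum. The step as a whole comes with a reaction energy in electronic energy between the separate, relaxed molecules of the two sides at ωB97M-V/def2-TZVP//B3LYP-D3(BJ)/def2-SVP in the gas phase that comes to -40.7 kcal/mol. The climb itself comes out as a 42.1 kcal/mol barrier in electronic energy above the reactant at its lowest located minimum at ωB97M-V/def2-TZVP//B3LYP-D3(BJ)/def2-SVP in the gas phase. The blind forecast of 33.0 kcal/mol for the barrier in electronic energy above the reactant at its lowest located minimum at ωB97M-V/def2-TZVP//B3LYP-D3(BJ)/def2-SVP in the gas phase lies 9.1 kcal/mol under the calculated value.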